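`CO[c:7]1[cH:2][cH:3]o[cH:9]1.C1CC1[CH:4]=[O:6]>>CO[C:7]1=[CH:2][C@H:3]2O[C@@H:9]1[C@H:4](C1CC1)[O:6]2`

`Br[c:7]1[cH:2][cH:3]o[cH:9]1.C1CC1[CH:4]=[O:6]>>Br[C:7]1=[CH:2][C@H:3]2O[C@@H:9]1[C@H:4](C1CC1)[O:6]2`

One class holds both reactions shown: taken from left to right as drawn, either one is a hetero-Diels-Alder reaction of a diene with a heterodienophile.

Same in both the methoxy member and the bromo member: the left-hand side pairs a furan ring, made of C7, C2, C3, C9 and the ring oxygen, with cyclopropanecarbaldehyde, whose carbonyl bond is C4-O6. The right-hand side is one bicyclic molecule. C3 and C9 are its bridgeheads, linked through the furan oxygen, through C2 and C7, and through O6 and C4, with the cyclopropyl ring on C4. New on the right are C9-C4 and C3-O6, two bonds the left-hand side lacks. C4-O6 drops to a single bond. C7-C2 rises to a double bond, while C9-C7 and C2-C3 drop to single bonds. None of these bonds breaks outright.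

The one changed group: the methoxy member has a methoxy group on C7, the bromo member a bromine atom on C7, and this holds on both sides of each reaction. The group therefore sits on an atom whose bonds change. C7 is also next to C9, where C9-C4 closes, and two bonds from C3, where C3-O6 closes.

Neither the kind of energy nor the medium changes: each number is an electronic reaction energy in the gas phase; for both members the reaction energy is taken between the separate, relaxed molecules of the two sides, right-hand side less left-hand side; which member has the lower, that is the more negative, reaction energy is said only for differences above 1.0 kcal/mol; reactants and products keep the structures optimised at B3LYP-D3(BJ)/def2-SVP, at whichever level their energy is computed.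

The methoxy member has a reaction energy of 3.1 kcal/mol at B3LYP-D3(BJ)/def2-SVP, the bromo member one of 6.4 kcal/mol; the two differ by 3.3 kcal/mol, with the methoxy member the lower.

At B3LYP-D3(BJ)/def2-TZVP the reaction energy of the methoxy member is 7.8 kcal/mol and that of the bromo member 10.9 kcal/mol; the difference comes to 3.1 kcal/mol, and the lower value belongs to the methoxy member.

The bromo member's reaction energy less the methoxy member's equals the energy of an exchange on paper, in which the bromo member's reaction runs forwards and the methoxy member's backwards.

Putting B3LYP-D3(BJ)/def2-TZVP in place of B3LYP-D3(BJ)/def2-SVP shifts the methoxy member's reaction energy by +4.7 kcal/mol and the bromo member's by +4.5 kcal/mol; that takes the difference from +3.3 kcal/mol to +3.1 kcal/mol: a change of 0.2 kcal/mol.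

From 530 reactions of this class 527 pairs were formed and counted: one reaction energy shifts by 6.7 kcal/mol and a pair's difference by 0.4 kcal/mol (median sizes); in eight pairs out of ten the difference changes by 1.0 kcal/mol at most; 381 pairs can be ranked at B3LYP-D3(BJ)/def2-SVP, and at B3LYP-D3(BJ)/def2-TZVP the ranking is unchanged in 360, reversed in 2 and lost, as too close, in 19; that count includes this pair.

On a further pair from this class, the difference at B3LYP-D3(BJ)/def2-SVP is kept as the estimate at B3LYP-D3(BJ)/def2-TZVP, with 1.0 kcal/mol either way covering eight cases out of ten; in 360 of the 381 ranked pairs the lower member stays the same; the 0.4 kcal/mol of a difference compares with 6.7 kcal/mol for a reaction energy on its own: at least double; the 1.0 kcal/mol reflects how the differences scatter, not how accurate either level is.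

This pair's own difference changes by 0.2 kcal/mol between the two settings, within the rule's 1.0 kcal/mol; and the methoxy member keeps the lower reaction energy from B3LYP-D3(BJ)/def2-SVP to B3LYP-D3(BJ)/def2-TZVP.

How often such an estimate holds was counted on some computed cases of the class; for further cases it may hold less often.

On the same geometries the more reliable ωB97M-V/def2-TZVP gives reaction energies of -1.5 kcal/mol for the methoxy member and +2.3 kcal/mol for the bromo member.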